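How far along its path does the saddle point of this step lie, and does the step go with its class?

Let us start with the bonds that have to be made, and read them off the reaction as drawn: `[CH2:5]=[S+:6][O-:3].C[C:8]#[C:1]c1ccc([N+](=O)[O-])cc1>>C[C:8]1=[C:1](c2ccc([N+](=O)[O-])cc2)[CH2:5][S:6][O:3]1`. The step drawn here, read from left to right, is a 1,3-dipolar cycloaddition of a sulfine (a thiocarbonyl oxide) to an alkyne.

Two bonds form, and each joins one molecule to the other. C5-C1 links the methylene carbon of the sulfine to one carbon of the alkyne, and O3-C8 links the oxygen of the sulfine to the other carbon of the alkyne. Now look at the bonds already present. C5-S6 is drawn double in the sulfine and drops to a single bond in the product. C1-C8 is drawn triple in the alkyne and double in the product. S6-O3 is drawn as a single line on both sides of the arrow.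

Next, see what each reacting atom carries. In the sulfine, C5 bears two hydrogens and is otherwise bonded only to S6. S6 has a formal positive charge and O3 a formal negative charge, and neither of them carries a further group. The alkyne has two different ends. C8 bears a methyl group. C1 bears a para-nitrophenyl group: a benzene ring joined to C1 through one ring carbon, with the nitro group on the ring carbon opposite that one.

Now read the product. The formal charges on S6 and O3 are gone. S6 is bonded to C5 and O3, O3 is bonded to S6 and C8, and C5 keeps its two hydrogens and is bonded to S6 and C1. C1 and C8 close the cycle, and each keeps its own group: the para-nitrophenyl group stays on C1 and the methyl group stays on C8.

Between these two ends stands the saddle point, where the reacting atoms C5, S6, O3, C8 and C1 form a ring of five atoms. How far have C5-C1 and O3-C8 come at that point?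

At B3LYP-D3(BJ)/def2-SVP in the gas phase: electronic energies, counted from the complex of the two partners; a bond's progress is the share made of its change in Wiberg bond order between the path's two ends. The step has a barrier of 20.5 kcal/mol and a reaction energy of -55.9 kcal/mol. The saddle point in numbers: C5-C1 2.25 Å (bond order 0.32) and O3-C8 2.10 Å (bond order 0.32). There the two forming bonds have come 30% of their way on the mean; in its class, 405 steps computed alike, the median is 30% and eight of ten lie between 28% and 31%: this step lies at that median. Of these steps the half with a reaction energy of -57.5 kcal/mol or under has its saddle points at a median of 29%, the other half at 30%: within a point of each other: in this class the two halves do not part; this step is of the less downhill half. Taken class by class, 87 classes computed alike: the classes' saddle points lie at a median of 27% in the third with the most downhill median reaction energies (-107.9 kcal/mol to -31.5 kcal/mol), 39% in the middle third, 51% in the third at the uphill end (-9.5 kcal/mol to +39.7 kcal/mol); this step's class, at -57.5 kcal/mol, belongs to the first third; for related steps textbooks know this direction, the more downhill the earlier the saddle point, as the Hammond postulate. A next step of this step's class has 2 points to allow for around the class's median: eight of ten or more of its steps keep within that. A basis as small as def2-SVP describes oxidised sulfur poorly. On the same geometries the more reliable ωB97M-V/def2-TZVP gives this step a barrier of 27.3 kcal/mol and a reaction energy of -46.3 kcal/mol. At ωB97M-V/def2-TZVP the median reaction energy for this step's class would be about -50 kcal/mol in place of -57.5 kcal/mol.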